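In the alcohol `[CH3:8][OH:1]`, the carbon C8 bears the oxygen O1 and three hydrogens, among them H8, and O1 bears H1. The imine `C=NC1CCC1` carries a ring of four carbon atoms. In the labelled form `C1CC([N:5]=[CH2:6])C1`, N5 stands on that ring and is double-bonded to C6, a methylene end whose other neighbours are two hydrogens. The left side of the drawing holds these two molecules and nothing else.

The step as drawn is `[CH3:8][OH:1].C1CC([N:5]=[CH2:6])C1>>[CH2:8]=[O:1].C1CC([NH:5][CH3:6])C1`. As drawn, from left to right, this step is an uncatalysed transfer of two hydrogens from an alcohol to an imine. On the right, O1 has lost H1 and C8 has lost H8, so C8 keeps two hydrogens and is double-bonded to O1. N5 now bears the former H1 as well as the ring and C6, and C6 has become a methyl carbon that carries the former H8. The bonds H8-C6 and H1-N5 form, and H8-C8 and O1-H1 break. C8-O1 rises to a double bond and C6-N5 drops to a single bond. The bond from N5 to the ring is drawn alike on both sides.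

The structures fix these changes. They leave open the height of the barrier and the place of the transition state on the path, and both belong to the calculation. Throughout, barriers are counted from the complex of the two partners; unless something else is named they are given in electronic energy, in the gas phase, at B3LYP-D3(BJ)/def2-SVP. Likewise, bond orders are Wiberg bond orders in the IAO basis and charges are IAO charges.

The atoms to watch along the path are H8, with C8 and C6, and H1, with O1 and N5. At 2% of the stretch of the path in which the bonds change the electronic energy at B3LYP-D3(BJ)/def2-SVP in the gas phase is 12.8 kcal/mol above the complex of the two partners, with H8-C6 at 1.96 Å (bond order 0.05), H1-N5 at 1.62 Å (0.16), H8-C8 at 1.11 Å (0.91), O1-H1 at 0.99 Å (0.72).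

Where does the transition state lie? The transition state comes at 46% of the stretch of the path in which the bonds change. How far have the bond changes come there? Judged by how far the bond changes have come at the transition state, 50% on average (under 40% early, over 60% late), the transition state is central; the per cent of the stretch says where it lies on the way, which is another measure. How high is the barrier? The calculation gives a barrier of 30.7 kcal/mol in electronic energy above the complex of the two partners at B3LYP-D3(BJ)/def2-SVP in the gas phase. Beside it stands a barrier of 37.9 kcal/mol in electronic energy above the complex of the two partners at ωB97M-V/def2-TZVP//B3LYP-D3(BJ)/def2-SVP in the gas phase. The path has a single stage.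

Back at H8 and H1, at 48% of the stretch of the path in which the bonds change the electronic energy at B3LYP-D3(BJ)/def2-SVP in the gas phase is 30.7 kcal/mol above the complex of the two partners, with H8-C6 at 1.51 Å (bond order 0.36), H1-N5 at 1.11 Å (0.64), H8-C8 at 1.29 Å (0.57), O1-H1 at 1.42 Å (0.24). At 48% of that stretch the path is not yet at its end: the energy there lies 27.8 kcal/mol above the minimum at the product end of the path. For the step as a whole, the calculation finds a reaction energy in electronic energy between the minima at the two ends of the path at B3LYP-D3(BJ)/def2-SVP in the gas phase that comes to 2.9 kcal/mol.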